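`C[C:9](C)=[C:8]=O.C[C:4]#[C:3]C#N>>C[C:9]1(C)[C:8](=O)[C:3](C#N)=[C:4]1C`

`C[C:9](C)=[C:8]=O.C[C:4]#[C:3]c1ccco1>>C[C:9]1(C)[C:8](=O)[C:3](c2ccco2)=[C:4]1C`

Read from left to right, both reactions drawn here are of one class: each is a [2+2] cycloaddition of a ketene with an alkyne to a cyclobutenone.

The cyano member and the 2-furyl member start from the same ketene: C8 stands between the oxygen atom and C9, doubly bonded to each, and C9 carries two methyl groups. Their alkynes share one end: C4 carries a methyl group and is triply bonded to C3. In each reaction two bonds form, C9-C4 and C8-C3, and no bond breaks outright. C9-C8 drops to a single bond, and C3-C4 drops to a double bond. The one group that is changed is the substituent on C3. In the cyano member, C3 carries a cyano group, whose carbon is triply bonded to nitrogen. In the 2-furyl member, C3 carries a five-membered ring of four carbons and one oxygen, joined through the ring carbon next to that oxygen. Each group stands directly on C3, a reacting atom that acquires a new bond. Each product is a cyclobutenone, a four-membered ring of C9, C8, C3 and C4. In it, C9 holds the two methyl groups, C8 the ketone oxygen and C4 its methyl group, while C3 holds the cyano group in one product and the 2-furyl group in the other.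

At 1.0 kcal/mol or less a gap counts as too close to call; no structure is optimised anew in the solvent model: the geometries are the gas-phase ones; every barrier below is an electronic energy at B3LYP-D3(BJ)/def2-SVP; the two barriers have the same kind of zero: the separated molecules. In the gas phase the barrier is 26.4 kcal/mol for the cyano member and 19.1 kcal/mol for the 2-furyl member; the gap is 7.3 kcal/mol, and the lower barrier is the 2-furyl member's. The cyano member comes to a barrier of 23.6 kcal/mol in a conductor-like polarizable continuum model of acetonitrile, the 2-furyl member to one of 16.9 kcal/mol; the 2-furyl member's is the lower by 6.7 kcal/mol. The change from the gas phase to the conductor-like model of acetonitrile moves the cyano member's barrier by -2.8 kcal/mol and the 2-furyl member's by -2.2 kcal/mol: the gap (the 2-furyl member's barrier less the cyano member's) goes from -7.3 kcal/mol to -6.7 kcal/mol and so moves by 0.6 kcal/mol. Among 60 counted pairs that 53 reactions of the class form, 1.7 kcal/mol is the median size of a barrier's move and 0.6 kcal/mol that of a gap's; eight of ten gaps move by 1.4 kcal/mol or less; the order that is called in the gas phase, in 50 pairs, stands in the conductor-like model of acetonitrile in 45, is turned round in none and is too close to call in 5; this pair is among those counted. As for a further pair of this class, the gap in the conductor-like model of acetonitrile is estimated as the gap in the gas phase, plus or minus 1.4 kcal/mol in eight cases of ten; a single barrier is another matter: its median move, 1.7 kcal/mol, is at least twice the gap's, 0.6 kcal/mol; what is counted is what the change of medium does to a pair's gap, not the error of the continuum model. For this pair the gap's move is 0.6 kcal/mol: within the 1.4 kcal/mol that covers eight cases of ten; the order of the two holds, with the 2-furyl member the lower in the gas phase as in the conductor-like model of acetonitrile.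

How often such an estimate holds was counted on some computed cases of the class; for further cases it may hold less often.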